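The step as drawn is `NC(N)=NC(=O)c1n[c:3]([Cl:5])c(Nc2ccc3ncccc3c2)nc1N.C[NH:9]C>>C[NH+:9](C)[c:3]1nc(C(=O)N=C(N)N)c(N)nc1Nc1ccc2ncccc2c1.[Cl-:5]`.

The substrate is built on a six-membered ring with two ring nitrogens. One ring carbon, C3, bears Cl5. On one side of C3 stands a ring nitrogen; on the other stands a ring carbon carrying an amino nitrogen, which links to a fused bicyclic ring system. Beyond the ring nitrogen comes a carbon with a carbonyl group joined to a guanidine unit, and next to that carbon sits a ring carbon with a primary amino group. In the dimethylamine, N9 carries two methyl groups and one hydrogen.

The step is an attack of a neutral amine at a chlorine-bearing heteroaryl carbon.

Which bonds have to change? C3-N9 forms and C3-Cl5 breaks. In the products, N9 keeps its hydrogen and bears a formal positive charge, and the chlorine stands alone as chloride.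

How long are these two bonds at the saddle point? The substrate has a C3-Cl5 distance of 1.75 Å at the reactant end. The two contacts show lengths of 1.85 Å for C3-N9 and 2.07 Å for C3-Cl5 at the saddle. The product has C3-N9 of length 1.47 Å at the path's end.

For the next two questions, GFN2-xTB yielded the Wiberg bond orders and the charges.

How much bonding does each contact carry? The optimised structure has C3-N9 with a bond order of 0.45 at the transition state and C3-Cl5 with a bond order of 0.58.

Which partner gives electrons? The dimethylamine has given up charge at the saddle point, and the substrate has taken up charge at the saddle point.

How large is the barrier, and where does the step finish?

The neural network potential OrbMol v2 produced energies and geometries. Here, the zero is the complex of the two partners, with gas-phase electronic energy, where nothing else is named.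

The calculation puts this step at a 34.1 kcal/mol barrier. The step closes with a reaction energy of -17.9 kcal/mol between the minima at either end, where the products remain together as an ion pair. The path was followed from one initial conformer. The potential mimics ωB97M-V/def2-TZVPD. A shift fitted to DFT on like steps lowered the energy of the saddle point by three tenths of a kcal/mol.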